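The question is to follow the step `CC(C)(C)Oc1ccc[c:3]([N:1]=[N+:5]=[N-:4])[n:9]1>>CC(C)(C)Oc1ccc[c:3]2[n:1][n:5][n:4][n:9]12` from the reactant end to the product end and to state the height of its barrier.

The reactant, `CC(C)(C)Oc1ccc[c:3]([N:1]=[N+:5]=[N-:4])[n:9]1`, is built on a six-membered ring that holds one nitrogen atom. That ring nitrogen carries the label N9. On one side of N9 stands C3, and C3 bears the azide group through N1. The azide chain runs from N1 through the central N5 to the terminal N4. On the other side of N9 stands an unlabelled ring carbon that bears the tert-butoxy group, joined to the ring through its oxygen atom. Read as a chain, N9, C3, N1, N5 and N4 form a row of atoms with N9 at one end and N4 at the other. A bond between those two ends closes a ring.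

The step drawn here, read from left to right, is an azide-tetrazole ring closure.

As drawn, N9-N4 forms. The product, `CC(C)(C)Oc1cccc2nnnn12`, has a five-membered ring of four nitrogen atoms and one carbon atom, fused to the six-membered ring. The tert-butoxy group stays on its ring carbon.

The open matters are the length of N9-N4 along the path, the place of the transition state and the height of the barrier. The path has a single stage. For the energies, unless something else is named, an energy here is an electronic energy at B3LYP-D3(BJ)/def2-SVP in the gas phase and a barrier is counted from the minimum at the reactant end of the path. For the bonds, charges are IAO charges and bond orders are Wiberg bond orders in the IAO basis.

Start with N9 and N4. What do these two atoms show at a point on the climb? 49% into the stretch of the path in which the bonds change, the electronic energy at B3LYP-D3(BJ)/def2-SVP in the gas phase stands at 25.0 kcal/mol above the minimum at the reactant end of the path; N9-N4 is 1.94 Å long (bond order 0.47).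

Where does the transition state lie? The transition state comes at 53% of the stretch of the path in which the bonds change. Judged by how far the bond change has come at the transition state, 44% (under 40% early, over 60% late), the transition state is central; the per cent of the stretch says where it lies on the way, which is another measure.

How high does that transition state stand? The calculation gives a barrier of 25.1 kcal/mol at B3LYP-D3(BJ)/def2-SVP in the gas phase, in electronic energy, above the minimum at the reactant end of the path. Beside it stands a barrier of 24.5 kcal/mol at ωB97M-V/def2-TZVP//B3LYP-D3(BJ)/def2-SVP in the gas phase, in electronic energy, above the minimum at the reactant end of the path.

At what place on the path does the new bond between N9 and N4 reach the midpoint of its change? N9-N4 reaches half of its change at 58% of the stretch of the path in which the bonds change.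

What do N9 and N4 show at a point beyond the transition state? 73% into the stretch of the path in which the bonds change, the electronic energy at B3LYP-D3(BJ)/def2-SVP in the gas phase stands at 22.3 kcal/mol above the minimum at the reactant end of the path; N9-N4 is 1.66 Å long (bond order 0.81).

The path goes on beyond the point at 73% of that stretch: the energy there is still 13.8 kcal/mol above the minimum at the product end of the path. The calculation puts the whole step at a reaction energy of 8.5 kcal/mol at B3LYP-D3(BJ)/def2-SVP in the gas phase, in electronic energy, between the minima at the two ends of the path.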